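The structures as drawn, `c1(c([C@@H](CC(C)C)SC2CCCC2)c([c:5]c(o1)-c1ccccc1)OC[CH:3]=[CH2:6])=O>>C1CC(S[C@H](CC(C)C)c2c3OC[C@@H:3]([c:5]3c(-c3ccccc3)oc2=O)[CH2:6])CC1`, put a phenyl group and an allyloxy group on the two ring neighbours of C5. C5 carries the unpaired electron, and C3 and C6 are the inner and terminal carbons of the allyl double bond. One bond forms, C3-C5, and C6-C3 drops to a single bond, which leaves the unpaired electron on C6.

In kind, the step is an attack of an aryl radical on an allyl group that makes a five-membered ring.

The forecaster reasoned that the radical orbital on C5 would have substantial s character and would make C5 highly reactive. It reasoned that exchanging an alkene pi bond for a carbon-carbon sigma bond should release much energy. The transition state should therefore come early. The forecaster reasoned that the short tether would force the alkene to rotate towards that orbital. The forecaster judged that this rotation would supply the main part of the barrier. The forming C3-C5 bond should remain long at such a transition state, and the tight ring geometry should keep it from being very long.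

The optimised saddle point shows C3-C5 of length 2.33 Å in the transition state, against a C3-C5 distance of 1.52 Å at the end of the path. The blind guess of 2.31 Å for C3-C5 at the saddle point ended up 0.02 Å too short. The alkene bond appears with C6-C3 of length 1.32 Å in the path's first minimum, a C6-C3 distance of 1.34 Å in the transition state and a C6-C3 distance of 1.49 Å at the product end.

Turning to the energies, numbers mean gas-phase electronic energy, measured from the path's first minimum. OrbMol v2 (a neural network potential) supplied both geometries and energies. The calculation returns a 3.0 kcal/mol barrier. The blind guess of 5.0 kcal/mol for the barrier was 2.0 kcal/mol too high. For the step as a whole, the computed figure is a reaction energy that comes to -35.4 kcal/mol between the two end minima. The barrier belongs to a single starting conformer. The potential imitates ωB97M-V in def2-TZVPD.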